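How does this ketone come apart, bond by bond, and how high is the barrier to it?

Take the reaction as drawn, `Fc1cccc([C:7]2=[CH:4][CH2:6][C:2](=[O:5])[CH2:9]2)c1>>[O+:5]#[C-:2].Fc1cccc([C:7]([CH:4]=[CH2:6])=[CH2:9])c1`, and read off what sits at the reacting atoms. C2 is the carbonyl carbon, double-bonded to O5, and on each side of it stands a methylene group, C6 and C9. C4 carries one hydrogen and is bonded to C6. C7 carries the fluorophenyl group, with the fluorine meta to C7, and is bonded to C9. As drawn, from left to right, this step is a cheletropic loss of carbon monoxide from a cyclic ketone to a diene.

The reactant is a single ring of five carbon atoms, running C2, C6, C4, C7, C9 and back to C2. Its one carbon-carbon double bond is C4-C7, so each methylene carbon links the carbonyl carbon to one end of that alkene. The two methylene carbons differ: C6 has the hydrogen-bearing C4 as its neighbour, and C9 has the aryl-bearing C7. No atom of the aryl ring changes a bond as drawn.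

Two bonds break, C6-C2 and C9-C2, and these are the two ring bonds at the carbonyl carbon. No bond forms between atoms that were apart. C2 and O5 leave as carbon monoxide, and C2-O5 rises to a triple bond, drawn with a negative formal charge on C2 and a positive one on O5. The ring is open, and its four other carbons make a chain. In that chain C4-C7 drops to a single bond, C6-C4 rises to a double bond and C7-C9 rises to a double bond. C6 and C9 are now terminal methylene groups, C4 keeps its hydrogen, and C7 keeps the aryl group.

Gas phase, electronic energies, barriers from the reactant at its lowest located minimum; the geometries come from B3LYP-D3(BJ)/def2-SVP. The barrier of this step: 54.7 kcal/mol at B3LYP-D3(BJ)/def2-SVP; 50.7 kcal/mol at B3LYP-D3(BJ)/def2-TZVP; the move, -4.0 kcal/mol. In its class, 378 steps computed alike, the same change comes to -3.5 kcal/mol in the median and to between -4.0 kcal/mol and -2.7 kcal/mol in eight of ten: this step lies at the lower edge of that span. A next step of this class computed alike: its barrier at B3LYP-D3(BJ)/def2-SVP plus the class's median, give or take 0.8 kcal/mol, is what to expect at B3LYP-D3(BJ)/def2-TZVP: it held in eight of ten or more of these steps. This step's own sum, 51.2 kcal/mol, misses its barrier at B3LYP-D3(BJ)/def2-TZVP by 0.5 kcal/mol: within the allowance.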